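`C[C:2](=[CH:6][CH-:1][N+:7](c1ccc([N+](=O)[O-])cc1)=[CH2:5])[CH3:8]>>C[C:2](/[CH:6]=[CH:1]\[N:7](c1ccc([N+](=O)[O-])cc1)[CH3:5])=[CH2:8]`

`CC(C)C[N+:7](=[CH2:5])[CH-:1][CH:6]=[C:2](C)[CH3:8]>>CC(C)C[N:7]([CH3:5])/[CH:1]=[CH:6]\[C:2](C)=[CH2:8]`

As drawn, from left to right, either reaction is a [1,6] shift of hydrogen from a methyl group, cis to the dipole on the far carbon of the vinyl group, to the methylene end of a vinyl azomethine ylide, giving an N-methyl-1-aminodiene.

What stays the same in both the 4-nitrophenyl member and the isobutyl member is the six-atom chain C5, N7, C1, C6, C2, C8. Each starting molecule is an ylide. C5 is a methylene carbon double-bonded to N7, which carries the formal positive charge. C1, the next atom along, holds one hydrogen and the formal negative charge. C1 is joined to C6, and C6 is double-bonded to C2. C2 holds two methyl groups, and C8 is the carbon of the one that gives up hydrogen H8.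

In both reactions one bond forms and one breaks: H8-C8 breaks and H8-C5 forms, which carries H8 from one end of the chain to the other. The bonds between them shift as well: N7-C5 drops to a single bond, C2-C6 drops to a single bond, C6-C1 rises to a double bond and C8-C2 rises to a double bond.

The one group that is changed is the third substituent on N7. In the 4-nitrophenyl member it is a benzene ring joined through a ring carbon, with the nitro group on the carbon opposite. In the isobutyl member it is an isobutyl group joined through its methylene carbon. This group sits on N7, directly bonded to C5, the carbon that takes up H8. Its own bond to N7 is drawn single on both sides.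

Each product is a diene with N7 on its C1 end, and N7 bears a methyl group, made from C5, beside the changed group.

All barriers here are electronic energies in the gas phase; each structure is the one optimised at B3LYP-D3(BJ)/def2-SVP, whatever the level of its energy; a gap is called only where it is larger than 1.0 kcal/mol; for either member a barrier is the height above the reactant at its lowest located minimum.

For the 4-nitrophenyl member the barrier at B3LYP-D3(BJ)/def2-SVP is 3.6 kcal/mol, for the isobutyl member it is 7.3 kcal/mol; the 4-nitrophenyl member's is the lower by 3.7 kcal/mol.

At B3LYP-D3(BJ)/def2-TZVP the barrier is 5.8 kcal/mol for the 4-nitrophenyl member and 9.8 kcal/mol for the isobutyl member: the 4-nitrophenyl member has the lower barrier, by 4.0 kcal/mol.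

With the change of level the 4-nitrophenyl member's barrier moves by +2.2 kcal/mol and the isobutyl member's by +2.5 kcal/mol; the gap, the isobutyl member's barrier less the 4-nitrophenyl member's, goes from +3.7 kcal/mol to +4.0 kcal/mol: a move of 0.3 kcal/mol.

Across 41 counted pairs of 49 reactions in this class, 2.2 kcal/mol is the median size of a barrier's move and 0.2 kcal/mol that of a gap's; eight of ten gaps move by 0.4 kcal/mol or less; counted over the 23 pairs whose gap is called at B3LYP-D3(BJ)/def2-SVP: the same order at B3LYP-D3(BJ)/def2-TZVP in 21, the other order in none, too close to call in 2; the count takes in this pair too.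

If a further pair of this class is in question, the gap at B3LYP-D3(BJ)/def2-SVP carries over to B3LYP-D3(BJ)/def2-TZVP as it is, within 0.4 kcal/mol in eight cases of ten; against a gap's 0.2 kcal/mol, a barrier's own median move is 2.2 kcal/mol: twice as much or more; what is counted is what the change of level does to a pair's gap, not the error of either level.

This pair's own move of the gap, 0.3 kcal/mol, lies within the 0.4 kcal/mol that covers eight cases of ten; the 4-nitrophenyl member has the lower barrier at B3LYP-D3(BJ)/def2-SVP and at B3LYP-D3(BJ)/def2-TZVP alike: the order holds.

How often such an estimate holds was counted on some computed cases of the class; for further cases it may hold less often.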